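On seeing `C[C@H:6]([CH:8]=[O:9])[CH2:2][OH:4]`, the forecaster thought of a hydrogen handed round a ring. Let us draw what it was looking at. The hydroxyl hydrogen H4 sits on O4, O4 on the methylene carbon C2, C2 on the stereocentre C6, and C6 carries the aldehyde carbon C8 with its oxygen O9. Counting H4, O4, C2, C6, C8 and O9, we have six atoms that can close a ring. On the other side of the arrow stand `C/[CH:6]=[CH:8]/[OH:9]` and `[CH2:2]=[O:4]`. We read the changes off the drawing: O9-H4 forms, O4-H4 breaks, C6-C2 breaks. C2-O4 rises to a double bond, C6-C8 rises to a double bond, and C8-O9 drops to a single bond.

Now the forecast, retold briefly. The forecaster reasoned that strong bonds would be traded for weaker ones and that the enol would be a costly product. It therefore expected a transition state shifted toward the product side. For the barrier, the forecaster argued that fragmentations of this type through a six-membered ring should share a usual range, and it expected the unfavourable energy balance to push this case toward the upper end of that range. On the carbon-carbon bond, the forecaster pictured a distance stretched beyond a normal single bond yet short of complete separation. The hydrogen was expected to lie roughly midway between the two oxygens, and the forecaster thought it should lean toward the accepting oxygen.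

We turn to the calculation and begin with geometry. At the start the calculation gives C6-C2 measuring 1.54 Å at the reactant end of the path and O4-H4 measuring 0.97 Å. The saddle point it finds has a single imaginary frequency of 853i cm-1, and the path has a single stage. There the calculation gives lengths of 1.13 Å for O9-H4 and 1.30 Å for O4-H4 and 2.08 Å for C6-C2 at the transition state. What moves in that imaginary mode? The calculation finds that O4-H4 makes up 56% of the stretching of the three forming and breaking bonds in the imaginary mode, that O9-H4 makes up 38% of the stretching of the three forming and breaking bonds in the imaginary mode, and that C6-C2 makes up 5% of the stretching of the three forming and breaking bonds in the imaginary mode.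

How far have the bonds gone? A word on definitions: the charges are IAO charges and the bond orders are of Wiberg's kind, in the IAO basis, at B3LYP-D3(BJ)/def2-SVP. For the hydrogen transfer the calculation finds that O9-H4 has made 64% of its change in bond order at the transition state, and O4-H4 and O9-H4 are about equally far along at the transition state. For the carbon-carbon bond it finds that C6-C2 has made 56% of its change in bond order at the transition state. Over the whole set, on average the three forming and breaking bonds stand at 61% of their change in bond order. The skeleton of the ring shows, by the calculation, a C2-O4 bond order of 1.44, a C6-C8 bond order of 1.41 and a C8-O9 bond order of 1.36.

Now we need the energies, and we fix the convention: the level is ωB97M-V/def2-TZVP//B3LYP-D3(BJ)/def2-SVP in the gas phase and the energies are given in electronic energy, unless something else is named; a barrier is counted from the minimum at the reactant end of the path. The calculation gives a barrier of 39.2 kcal/mol in electronic energy above the minimum at the reactant end of the path at ωB97M-V/def2-TZVP//B3LYP-D3(BJ)/def2-SVP in the gas phase. Across the step it gives a reaction energy of 23.7 kcal/mol in electronic energy between the minima at the two ends of the path at ωB97M-V/def2-TZVP//B3LYP-D3(BJ)/def2-SVP in the gas phase.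

That leaves us the guesses, one by one. On the height of the climb: the blind forecast of 40.0 kcal/mol for the barrier in electronic energy above the minimum at the reactant end of the path at ωB97M-V/def2-TZVP//B3LYP-D3(BJ)/def2-SVP in the gas phase came out 0.8 kcal/mol too high, which counts as a hit. On the hydrogen's distance from its old oxygen: the blind forecast of 1.25 Å for O4-H4 at the transition state came out 0.05 Å too short, which counts as a hit. On the carbon-carbon distance: the forecast of 2.05 Å for C6-C2 came out 0.03 Å too short, which counts as a hit. On the place of the saddle point along the path: the blind forecast that the transition state would be late holds: the transition state is late.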